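Notes to self, reading the drawing before anything else. The reaction is `O[CH3:1].C=[C:5](C)[NH:8]N>>C=[C:5](C)[CH2:1]O.N[NH2:8]`. C1 is the methyl carbon of `[CH3:1]O`; it carries the hydroxyl oxygen and, among its hydrogens, H1. C5 is the substituted alkene carbon of `C=[C:5](C)[NH:8]N`: it has a terminal methylene group double-bonded to it, a methyl group, and N8. N8 in turn bears one hydrogen and the terminal amino nitrogen.

The products are `C=[C:5](C)[CH2:1]O` and `N[NH2:8]`. Comparing the two sides gives four changes. C1-C5 forms and H1-N8 forms. C1-H1 breaks and N8-C5 breaks. In effect the hydroxymethyl group and the hydrazinyl group swap places on C5, with H1 handed to nitrogen. The reacting atoms C1, H1, N8 and C5 form a ring of four atoms at the transition state.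

Questions to put to the saddle point. How long is each of the four bonds there? Is the hydrogen exchange or the carbon exchange further along? How high is the barrier, and how do the two sides compare in energy?

The energies are electronic energies at B3LYP-D3/TZVP in the gas phase, each side as the set optimised it, each molecule on its own: the energies and the saddle point come from the RGD1 data set, which assigned the saddle point to this reaction with a trained classifier and reports no path followed from it at a DFT level. Ours are the bond orders (Wiberg, IAO basis) and the IAO charges, at B3LYP-D3(BJ)/def2-SVP on the set's geometries.

Geometry comes next: the optimised saddle point has C1-C5 at 2.60 Å and H1-N8 at 1.02 Å and C1-H1 at 2.48 Å and N8-C5 at 1.47 Å at the transition state. For the two bonds to H1 I want the shares of change: C1-H1 has made 98% of its change in bond order, and H1-N8 has made 92% of its change in bond order. For the pair at C5: C1-C5 has made 19% of its change in bond order, and N8-C5 has made 18% of its change in bond order. On the two changing bonds at C1: at the transition state, C1-H1 is further along than C1-C5. The same question on the nitrogen side: at the transition state, H1-N8 is further along than N8-C5. The bond orders themselves say where H1 and C5 are held: the bond order of H1-N8 at the transition state, 0.85, is larger than that of C1-C5, 0.19, and the bond order of C1-H1 at the transition state, 0.02, is smaller than that of N8-C5, 0.94.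

How even is the whole picture? Computed over the four bonds, there is a synchronicity of 0.55 at the transition state. As for the average, on average the four forming and breaking bonds stand at 56% of their change in bond order at the transition state. On where the saddle point sits between the two sides: this is a central transition state.

Now the energies. The calculation finds a barrier of 73.8 kcal/mol above the separate reactants. Comparing the two sides gives a 0.2 kcal/mol reaction energy. For the back reaction there is a reverse barrier above the separate products that comes to 73.6 kcal/mol.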